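`[H]/[N:10]=[CH:5]/[C:2](C)=[CH:3]\[OH:4].C=[CH:9]O`

Let us start with the ring of atoms in which the bonds change. Count it out with me: H9, C9, C3, C2, C5, N10, and back to H9. That makes six atoms. Four of them come from `[H]/[N:10]=[CH:5]/[C:2](C)=[CH:3]\[OH:4]`, which you can read as a chain running from the imine nitrogen N10 through C5 and C2 to C3, the carbon that bears the hydroxyl oxygen O4. C2 carries a methyl group. The other two ring atoms come from `C=[CH:9]O`: C9 is the carbon that holds the hydroxyl group of this small enol, and H9 is the hydrogen atom that C9 carries.

What has to happen to reach `C=[C:9](O)[CH:3]([OH:4])/[C:2](C)=[CH:5]\[NH2:10]`? Read it off the drawings. C3-C9 forms, and that joins the two molecules. N10-H9 forms. C9-H9 breaks. So H9 leaves its carbon and ends up on nitrogen, at the opposite end of the chain from the new carbon-carbon bond. Inside the chain the double bonds are redrawn. N10-C5 drops to a single bond. C2-C5 rises to a double bond. C3-C2 drops to a single bond. The methylene end of the enol keeps its double bond to C9, as drawn on both sides.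

Now the open questions. Where on the path does the transition state lie? How high is it? And where do the carbon atoms and the hydrogen stand at the points you visit along the way?

Two conventions are needed from here on. For the energies, the level is B3LYP-D3(BJ)/def2-SVP in the gas phase and the energies are given in electronic energy, unless something else is named; a barrier is counted from the complex of the two partners. For the bonds, the bond orders are of Wiberg's kind, in the IAO basis.

Begin at the reactant end and look at three distances: the gap between C3 and C9, the gap between N10 and H9, and the bond that still ties H9 to C9. According to the calculation, 2% into the stretch of the path in which the bonds change, the electronic energy at B3LYP-D3(BJ)/def2-SVP in the gas phase stands at 27.5 kcal/mol above the complex of the two partners; C3-C9 is 2.72 Å long (bond order 0.03), N10-H9 is 1.87 Å long (0.06), C9-H9 is 1.09 Å long (0.88).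

Does the path pause anywhere between here and the product? In the calculation, the path runs in one stage.

So where is its top? The calculation finds that the transition state comes at 58% of the stretch of the path in which the bonds change. Go to that spot and look at the same three contacts again, with your eye on H9 and its two neighbours, carbon on one side and nitrogen on the other. There, 58% into the stretch of the path in which the bonds change, the electronic energy at B3LYP-D3(BJ)/def2-SVP in the gas phase stands at 56.7 kcal/mol above the complex of the two partners; C3-C9 is 2.13 Å long (bond order 0.38), N10-H9 is 1.31 Å long (0.44), C9-H9 is 1.34 Å long (0.46).

How does such a saddle point rank along the way from reactants to product? Here judged by how far the bond changes have come, the transition state is central.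

That leaves the height of the climb. The path itself gives a barrier of 56.7 kcal/mol in electronic energy above the complex of the two partners at B3LYP-D3(BJ)/def2-SVP in the gas phase. On the same geometries, the second calculation gives a barrier of 55.9 kcal/mol in electronic energy above the complex of the two partners at ωB97M-V/def2-TZVP//B3LYP-D3(BJ)/def2-SVP in the gas phase.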